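Take `C[C:8]1=[CH:3][C:9](=O)[C@@H:4]1C(C)C`, swap the isopropyl group for a 2-furyl group, and you have `CC1=CC(=O)[C@H]1c1ccco1`; nothing else on the molecule changes. Each is a four-membered ring holding a ketone and a double bond with a methyl group on it. On the bench I would draw the two side by side and look at where the swap lands.

The group sits on C4, one end of the bond that breaks. The isopropyl member runs `CC(C)[C@@H:4]1[C:8](C)=[CH:3][C:9]1=O>>CC(C)/[CH:4]=[C:8](\C)[CH:3]=[C:9]=O`, and the 2-furyl member runs `C[C:8]1=[CH:3][C:9](=O)[C@H:4]1c1ccco1>>C/[C:8]([CH:3]=[C:9]=O)=[CH:4]\c1ccco1`. Reading the drawings: C9-C4 breaks, C9-C3 rises to a double bond, C8-C4 rises to a double bond, and C3-C8 drops to a single bond. The swapped group therefore rides on an atom directly involved in the ring opening.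

That leaves plain questions. What does the swap do to the barrier? What does it do at the breaking bond and at C4 in the transition state? Where does the step end?

Energies come next, and unless something else is named, an energy here is an electronic energy at ωB97M-V/def2-TZVP on geometries from B3LYP-D3(BJ)/def2-SVP in the gas phase, and a barrier is counted from the minimum at the reactant end of the path. For the barrier itself, from the 2-furyl member to the isopropyl member the barrier in electronic energy above the minimum at the reactant end of the path at ωB97M-V/def2-TZVP//B3LYP-D3(BJ)/def2-SVP in the gas phase goes up by 4.7 kcal/mol, from 24.1 kcal/mol to 28.8 kcal/mol.

Now to the transition states, and by bond order is meant the Wiberg bond order in the IAO basis, by charge the IAO charge, at B3LYP-D3(BJ)/def2-SVP. Where on the path does each one stand? The transition state is central in both members. The bond to check is the one that breaks, C9-C4: how long is it at that point, and what charge sits on C9, its far end? The two members are about the same in the C9-C4 distance and the charge on C9, all at the transition state.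

That leaves C4, the atom carrying the swapped group. At this carbon, the charge on C4 at the transition state of the isopropyl member, -0.22 e, is more positive than that at the transition state of the 2-furyl member, -0.25 e.

Then the far end of the step, the open-chain product in each case. Here the reaction energy in electronic energy between the minima at the two ends of the path at ωB97M-V/def2-TZVP//B3LYP-D3(BJ)/def2-SVP in the gas phase for the 2-furyl member, 0.2 kcal/mol, is lower than that for the isopropyl member, 3.0 kcal/mol.

For comparison, the calculation also has a 26.3 kcal/mol barrier in electronic energy above the minimum at the reactant end of the path at B3LYP-D3(BJ)/def2-SVP in the gas phase for the isopropyl member. Beside it stands a 19.1 kcal/mol barrier in electronic energy above the minimum at the reactant end of the path at B3LYP-D3(BJ)/def2-SVP in the gas phase for the 2-furyl member.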